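In the azide `[N-:6]=[N+:2]=[N:3]c1ccc(Cl)cc1`, N3 bears the chlorophenyl ring, N2 stands in the middle of the three-nitrogen chain with the formal positive charge, and the terminal N6 holds the formal negative charge and carries no substituent. The chlorine sits on the ring carbon opposite the one joined to N3. In the alkene `[CH2:9]=[CH:5]CC#N`, C5 bears the cyanomethyl group and C9 is a methylene end. The cyano group stands one carbon away from C5, joined through a methylene carbon, so neither alkene carbon bears it directly.

As drawn, the step is `Clc1ccc([N:3]=[N+:2]=[N-:6])cc1.N#CC[CH:5]=[CH2:9]>>N#CC[C@H:5]1[N:6]=[N:2][N:3](c2ccc(Cl)cc2)[CH2:9]1`. The step drawn here, read from left to right, is a 1,3-dipolar cycloaddition of an azide to an alkene. Two bonds form: N3-C9 joins the aryl-bearing nitrogen to the methylene end of the alkene, and N6-C5 joins the terminal nitrogen to the carbon with the cyanomethyl group. N3-N2 drops to a single bond, and C9-C5 drops to a single bond. The product holds a five-membered ring. Read around that ring, the atoms run C5, N6, N2, N3, C9, with N3 still bearing the aryl group and C5 the cyanomethyl group.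

What remains open lies along the path: how high it climbs and where its transition state stands. Throughout, energies are given in electronic energy at B3LYP-D3(BJ)/def2-SVP in the gas phase and a barrier is counted from the complex of the two partners, unless something else is named. In addition, bond orders are Wiberg bond orders in the IAO basis and charges are IAO charges.

The atoms to look at are N3 with C9 and N6 with C5: the point at 3% of the stretch of the path in which the bonds change has an electronic energy at B3LYP-D3(BJ)/def2-SVP in the gas phase of 9.5 kcal/mol above the complex of the two partners, with 2.52 Å for N3-C9 (bond order 0.06), 2.61 Å for N6-C5 (0.05).

Where does the transition state lie? The transition state is reached at 45% of the stretch of the path in which the bonds change. Again the eye goes to N3 with C9 and N6 with C5: the point at 45% of the stretch of the path in which the bonds change has an electronic energy at B3LYP-D3(BJ)/def2-SVP in the gas phase of 19.5 kcal/mol above the complex of the two partners, with 2.13 Å for N3-C9 (bond order 0.34), 2.13 Å for N6-C5 (0.37).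

At 45% of that stretch the path is not yet at its end: the energy there lies 40.6 kcal/mol above the minimum at the product end of the path. The step has a reaction energy of -21.1 kcal/mol in electronic energy between the minima at the two ends of the path at B3LYP-D3(BJ)/def2-SVP in the gas phase.

How high is the barrier at each of the two levels? The calculation gives a barrier of 19.5 kcal/mol in electronic energy above the complex of the two partners at B3LYP-D3(BJ)/def2-SVP in the gas phase, beside a barrier of 23.5 kcal/mol in electronic energy above the complex of the two partners at ωB97M-V/def2-TZVP//B3LYP-D3(BJ)/def2-SVP in the gas phase.

How far have the two forming bonds come at the transition state? Early or late is judged here by the bond orders: on average the two forming bonds have come 36% of their way at the transition state (early under 40%, late over 60%), which makes it early; the place on the way, in per cent of the stretch, is a second measure.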